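A: `CN1C[CH:11]=[C:3](N)[N:8]=[C:7]1C>>CN1C[CH:11]2[C:7]1(C)[N:8]=[C:3]2N`. Start with the four labelled atoms in the reactant, `CN1C[CH:11]=[C:3](N)[N:8]=[C:7]1C`. C11 is a ring carbon with one hydrogen, joined to the ring methylene group by a single bond and to C3 by a double bond. C3 bears the amino group and is singly bonded to N8. N8 is a ring nitrogen with no hydrogen, doubly bonded to C7. C7 bears a methyl group and is also bonded to the other ring nitrogen, the one that carries a methyl group of its own.

B: So the reactant is a six-membered ring with two nitrogens in it and two double bonds separated by one single bond. What changes?

A: C7-C11 forms, between the two ends of that chain of four atoms. C3-C11 drops to a single bond, C3-N8 rises to a double bond, and C7-N8 drops to a single bond. Nothing breaks.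

B: And what is there at the end?

A: The product is `CN1C[CH:11]2[C:7]1(C)[N:8]=[C:3]2N`. It is a bicycle: the new bond divides the old ring into two four-membered rings that share it. One of them holds C11, C3, N8 and C7, with the amino group still on C3 and the one remaining double bond between C3 and N8. The other holds C11 and C7 again, plus the methylene group and the methylated nitrogen. C7 now has four single bonds and no hydrogen.

B: Now the other one.

A: `O=[C:5]1[CH2:1][CH2:6][C@@H:2]1O>>O=[C:5]=[CH2:1].O[CH:2]=[CH2:6]`. The reactant is `O=[C:5]1[CH2:1][CH2:6][C@@H:2]1O`. It is a four-membered ring made of carbon alone. C5 is the carbonyl carbon. C1 is the methylene group next to it, and C6 is the methylene group beyond C1. C2 bears the hydroxyl group and one hydrogen, and it is bonded to both C6 and C5.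

B: Then every ring atom is labelled. Which bonds go?

A: C2-C5 breaks and C6-C1 breaks. C2-C6 rises to a double bond, and C1-C5 rises to a double bond. The ring is gone, and two molecules are left. One is `O=[C:5]=[CH2:1]`, ketene, in which C5 holds double bonds to the oxygen and to C1. The other is `O[CH:2]=[CH2:6]`, an enol, with the hydroxyl group on C2 of the new double bond to C6.

B: Where are the two alike, read off the drawings?

A: Each has four labelled atoms, and in each the reacting atoms form a ring of four atoms at the transition state. In each, every bond to hydrogen stays where it is.

B: And where are they unlike?

A: In many places. The first reaction makes one bond and breaks none; the second reaction breaks two and makes none. The first reaction builds small rings, the second reaction takes one apart. One of the reacting atoms of the first reaction is a nitrogen, while those of the second reaction are all carbon. The first reaction's molecule holds nitrogen and no oxygen, the second reaction's oxygen and no nitrogen.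

B: How do they stand on the count of molecules and on hydrogen?

A: In the calculation, the second reaction's one reactant molecule ends as two molecules, the first reaction's stays one; in neither is a hydrogen among the atoms whose bonds form or break.

B: How high are the barriers, and from where are they counted?

A: All barriers here stand at ωB97M-V/def2-TZVP on geometries from B3LYP-D3(BJ)/def2-SVP in the gas phase; each barrier is counted from the minimum at the reactant end of the path. Zero-point and thermal terms come from the frequencies at B3LYP-D3(BJ)/def2-SVP, at 298.15 K. For the first reaction, in kcal/mol: 55.6 in electronic energy, 54.1 with zero-point energy, 53.7 as an enthalpy, 55.4 as a free energy (harmonic, 1 atm), 54.8 as a free energy (low modes after Grimme, 1 M). The second reaction's barrier in kcal/mol: electronic energy 52.1; with zero-point energy 49.9; enthalpy 49.7; free energy (harmonic, 1 atm) 50.4; free energy (low modes after Grimme, 1 M) 50.3.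

B: Five kinds of energy for each. Take the steps in turn. What does zero-point energy do?

A: By the computed frequencies, adding zero-point energy moves the second reaction's barrier by -2.2 kcal/mol and the first reaction's by -1.5 kcal/mol: the second reaction's step is the lower by 0.7 kcal/mol.

B: And the step from enthalpy to the harmonic free energy?

A: From enthalpy to free energy (harmonic, 1 atm) the first reaction's barrier shifts by +1.7 kcal/mol and the second reaction's by +0.7 kcal/mol; 1.0 kcal/mol lies between the two steps, and the higher one is the first reaction's.

B: Back to the zero-point step. Where does each one stand among other computed reactions of its kind?

A: For reference, among the 5,363 computed reactions in which one molecule stays one the zero-point step has a median of -2.2 kcal/mol and its first and last tenth at -3.9 kcal/mol and -0.9 kcal/mol: the first reaction's, -1.5 kcal/mol, lies between these two tenths. Next to it, among the 1,588 computed reactions in which one molecule ends as more the zero-point step has a median of -4.2 kcal/mol and its first and last tenth at -6.1 kcal/mol and -2.3 kcal/mol: the second reaction's, -2.2 kcal/mol, lies above the last.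

B: The fifth kind of energy also moves the standard state. What does that do here?

A: A move of the standard state from 1 atm to 1 M changes neither free-energy barrier: one species goes in and one saddle point comes out in each reaction.

B: How does the gap between the two barriers look at the two ends of the series?

A: End to end, in electronic energy the first reaction's barrier is the higher by 3.5 kcal/mol, in free energy (low modes after Grimme, 1 M) by 4.5 kcal/mol: the gap has grown by 1.0 kcal/mol.

B: Is this order of the zero-point steps common among such pairs?

A: Counted over the computed pairs, as in 66 of 100 pairs of this kind, the reaction whose molecule ends as more has the lower zero-point step.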